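`CC(C)C/[CH:8]=[CH:1]/[CH2:4][O:9][C:3](C)=[CH2:7]`

A: Start with the ring of atoms in which the bonds change: C7, C3, O9, C4, C1 and C8. In `CC(C)C/[CH:8]=[CH:1]/[CH2:4][O:9][C:3](C)=[CH2:7]` they form an open chain, with C7 at one end and C8 at the other.
B: Which bonds have to change to reach `CC(C)C[C@H:8]([CH2:7][C:3](C)=[O:9])[CH:1]=[CH2:4]`?
A: C7-C8 forms and O9-C4 breaks. C3-O9 rises to a double bond, and C4-C1 rises to a double bond. C7-C3 drops to a single bond, and C1-C8 drops to a single bond.
B: So an enol ether becomes a ketone, and the alkene ends up terminal. What shape does the saddle point have?
A: At the saddle point the reacting atoms form a ring of six atoms, a chair. That geometry and the minima on both sides were optimised at B3LYP-D3(BJ)/def2-SVP; each other level is a single point on those geometries.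
B: Then a convention is needed ahead of any energy.
A: Here it is: what follows is electronic energy at B3LYP-D3(BJ)/def2-SVP in the gas phase wherever nothing else is named, with each barrier counted from the reactant at its lowest located minimum.
B: How does the barrier differ when the level is changed? Take the levels one by one, by name.
A: For the opening change, going from B3LYP-D3(BJ)/def2-SVP to B3LYP/def2-SVP//B3LYP-D3(BJ)/def2-SVP, in electronic energy in the gas phase, raises the barrier, counted from the reactant at its lowest located minimum, by 4.7 kcal/mol.
B: And the next level by name?
A: There, going from B3LYP-D3(BJ)/def2-SVP to M06-2X/6-31G(d)//B3LYP-D3(BJ)/def2-SVP, in electronic energy in the gas phase, raises the barrier, counted from the reactant at its lowest located minimum, by 5.5 kcal/mol.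
B: That leaves one level.
A: In the calculation, going from B3LYP-D3(BJ)/def2-SVP to PBE0-D3(BJ)/def2-TZVP//B3LYP-D3(BJ)/def2-SVP, in electronic energy in the gas phase, raises the barrier, counted from the reactant at its lowest located minimum, by 2.1 kcal/mol.
B: Those are differences. How high is the barrier itself at each level, in the same order?
A: The optimisation level yields a barrier of 27.1 kcal/mol in electronic energy above the reactant at its lowest located minimum at B3LYP-D3(BJ)/def2-SVP in the gas phase.
B: Next.
A: On the same geometries one obtains a barrier of 31.8 kcal/mol in electronic energy above the reactant at its lowest located minimum at B3LYP/def2-SVP//B3LYP-D3(BJ)/def2-SVP in the gas phase.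
B: Go on.
A: Then comes a barrier of 32.6 kcal/mol in electronic energy above the reactant at its lowest located minimum at M06-2X/6-31G(d)//B3LYP-D3(BJ)/def2-SVP in the gas phase.
B: And the remaining one?
A: The computed value is a barrier of 29.2 kcal/mol in electronic energy above the reactant at its lowest located minimum at PBE0-D3(BJ)/def2-TZVP//B3LYP-D3(BJ)/def2-SVP in the gas phase.
B: What of the energy between the two sides?
A: The optimisation level has a reaction energy in electronic energy between the separate, relaxed molecules of the two sides at B3LYP-D3(BJ)/def2-SVP in the gas phase that comes to -17.6 kcal/mol.
B: And the three other levels?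
A: One finds a reaction energy in electronic energy between the separate, relaxed molecules of the two sides at B3LYP/def2-SVP//B3LYP-D3(BJ)/def2-SVP in the gas phase that comes to -14.6 kcal/mol.
B: Continue.
A: After it stands a reaction energy in electronic energy between the separate, relaxed molecules of the two sides at M06-2X/6-31G(d)//B3LYP-D3(BJ)/def2-SVP in the gas phase that comes to -17.3 kcal/mol.
B: The closing entry?
A: It is a reaction energy in electronic energy between the separate, relaxed molecules of the two sides at PBE0-D3(BJ)/def2-TZVP//B3LYP-D3(BJ)/def2-SVP in the gas phase that comes to -17.5 kcal/mol.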